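`F[B-:5](F)([CH2:4][CH:9]=[CH2:2])[N+:8](C1CC1)=[CH2:7]`

I need C2-C7 to form and C4-B5 to break in `F[B-:5](F)([CH2:4][CH:9]=[CH2:2])[N+:8](C1CC1)=[CH2:7]>>F[B:5](F)[N:8](C1CC1)[CH2:7][CH2:2][CH:9]=[CH2:4]`. That is the cyclopropyl member. The (methoxycarbonyl)methyl member is drawn as `COC(=O)C[N+:8]([B-:5](F)(F)[CH2:4][CH:9]=[CH2:2])=[CH2:7]>>COC(=O)C[N:8]([B:5](F)F)[CH2:7][CH2:2][CH:9]=[CH2:4]`. In the same step, N8-C7 drops to a single bond, C2-C9 drops to a single bond and C9-C4 rises to a double bond. I trace the chain. C7 is bonded to N8, N8 to B5, B5 to C4, C4 to C9 and C9 to C2. One thing differs between the two reactions: the group on N8. One member carries cyclopropyl there, the other (methoxycarbonyl)methyl. No drawn bond forms or breaks at N8. Still, N8 stands next to C7, which takes the new bond, and next to B5, which gives one up.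

What does this swap do to the barrier? Does C2-C7 stand at a different point at the transition state? Does C4-B5? What do the charges on the reacting atoms do? Where does each step end?

I start with the barrier. Before any energy, the convention: the level is ωB97M-V/def2-TZVP//B3LYP-D3(BJ)/def2-SVP in the gas phase, the energies are given in electronic energy and a barrier is counted from the reactant at its lowest located minimum, unless something else is named. For this swap, going from the (methoxycarbonyl)methyl member to the cyclopropyl member raises the barrier in electronic energy above the reactant at its lowest located minimum at ωB97M-V/def2-TZVP//B3LYP-D3(BJ)/def2-SVP in the gas phase by 2.6 kcal/mol, from 7.1 kcal/mol to 9.7 kcal/mol.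

I go to the saddle points now. At the transition state the six atoms of my chain form a ring, chair in the cyclopropyl member and chair in the (methoxycarbonyl)methyl member. I take C2-C7 next, then C4-B5, then the charges on C2, C4, B5 and C7. For these, by bond order is meant the Wiberg bond order in the IAO basis, by charge the IAO charge, at B3LYP-D3(BJ)/def2-SVP. The two members are about the same in the share of its change in bond order that C2-C7 has made, the share of its change in bond order that C4-B5 has made, the charge on C2, the charge on C4, the charge on B5 and the charge on C7, all at the transition state.

Where do the saddle points stand between reactant and product? The transition state is early in both members.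

I move on to the products, `[CH2:4]=[CH:9][CH2:2][CH2:7][N:8]([B:5](F)F)C1CC1` and `[CH2:4]=[CH:9][CH2:2][CH2:7][N:8](CC(=O)OC)[B:5](F)F`. In each, B5 carries two fluorine atoms and stays bonded to N8. The reaction energy in electronic energy between the reactant and the product, each at its lowest located minimum at ωB97M-V/def2-TZVP//B3LYP-D3(BJ)/def2-SVP in the gas phase for the (methoxycarbonyl)methyl member, -27.0 kcal/mol, and that for the cyclopropyl member, -26.1 kcal/mol, are about the same.

I look at the two barriers once more. The barrier in electronic energy above the reactant at its lowest located minimum at B3LYP-D3(BJ)/def2-SVP in the gas phase for the cyclopropyl member, 6.6 kcal/mol, is higher than that for the (methoxycarbonyl)methyl member, 4.4 kcal/mol.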